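What can be read off the drawings before any energy is asked for? In `C[CH:7]=[N+:5]=[N-:6]` the carbon C7 carries a methyl group and a hydrogen, and it is joined to N5, which bears the formal positive charge; N6, at the end of the chain, bears the negative one. In `NC(=O)[CH:9]=[CH2:1]` the carbon C9 carries the primary amide group, while C1 is an unsubstituted methylene end. The product `C[C@H:7]1[N:5]=[N:6][CH2:1][C@H:9]1C(N)=O` is a five-membered ring as drawn. To reach it, C7-C9 forms and N6-C1 forms. As drawn, C7-N5 drops to a single bond and C9-C1 drops to a single bond as well. The methyl-bearing carbon is thus joined to the amide-bearing carbon, and the terminal nitrogen to the methylene end.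

At the saddle point the reacting atoms form a ring of five atoms, and the amide carbonyl group is s-trans to the reacting double bond beside it. That structure, like the minima on both sides, was optimised at one level only; every other level is a single point on those same structures. Which level is that, and from where is the climb counted? Here the level is B3LYP-D3(BJ)/def2-SVP in the gas phase and the energies are given in electronic energy, unless something else is named; a barrier is counted from the separated molecules.

How high is the barrier, then, and what does each of the other levels make of it? The sceptic wants all four numbers side by side: keeping the structures of the saddle point and of the minima on both sides as B3LYP-D3(BJ)/def2-SVP gave them, the barrier in electronic energy above the separated molecules in the gas phase is 6.6 kcal/mol at B3LYP-D3(BJ)/def2-SVP, 9.0 kcal/mol at B3LYP-D3(BJ)/def2-TZVP, 7.6 kcal/mol at M06-2X/6-31G(d) and 10.8 kcal/mol at M06-2X/def2-TZVP.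

A barrier says nothing about where the step ends. What is the reaction energy at the level of the geometry? The calculation finds a -35.6 kcal/mol reaction energy in electronic energy between the separate, relaxed molecules of the two sides at B3LYP-D3(BJ)/def2-SVP in the gas phase. With the same functional and the other basis set comes a -30.9 kcal/mol reaction energy in electronic energy between the separate, relaxed molecules of the two sides at B3LYP-D3(BJ)/def2-TZVP//B3LYP-D3(BJ)/def2-SVP in the gas phase. The third level yields a -44.4 kcal/mol reaction energy in electronic energy between the separate, relaxed molecules of the two sides at M06-2X/6-31G(d)//B3LYP-D3(BJ)/def2-SVP in the gas phase. The fourth has a -37.4 kcal/mol reaction energy in electronic energy between the separate, relaxed molecules of the two sides at M06-2X/def2-TZVP//B3LYP-D3(BJ)/def2-SVP in the gas phase.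

What remains to be known is how each barrier stands against the one at the geometry's own level, taken in the same order of levels. Set against B3LYP-D3(BJ)/def2-SVP, B3LYP-D3(BJ)/def2-TZVP//B3LYP-D3(BJ)/def2-SVP raises the barrier, counted from the separated molecules, by 2.4 kcal/mol, both in electronic energy in the gas phase. Set against B3LYP-D3(BJ)/def2-SVP, M06-2X/6-31G(d)//B3LYP-D3(BJ)/def2-SVP raises the barrier, counted from the separated molecules, by 1.1 kcal/mol, both in electronic energy in the gas phase. Set against B3LYP-D3(BJ)/def2-SVP, M06-2X/def2-TZVP//B3LYP-D3(BJ)/def2-SVP raises the barrier, counted from the separated molecules, by 4.3 kcal/mol, both in electronic energy in the gas phase.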